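Which bonds have to be made and broken, label by label, in `O=[C:6]1[CH:7]=[CH:8][C@@H:4]1C1CCCC1>>O=[C:6]=[CH:7]/[CH:8]=[CH:4]\C1CCCC1`? As drawn, from left to right, this step is an electrocyclic ring opening of a cyclobutenone to a vinylketene. One bond breaks outright, and that is C6-C4. Look for a new bond between atoms that stand apart on the left, and you will find none. What happens to the bonds next to the break? C6-C7 rises to a double bond. C8-C4 rises to a double bond as well. C7-C8, the double bond of the ring, drops to a single bond.

Now ask what each molecule is. On the left you have a four-membered ring of carbon atoms that holds a ketone and one carbon-carbon double bond. Read round it and you meet C6, C7, C8 and C4. The carbonyl oxygen stands on C6, and a cyclopentyl ring stands on C4, which is drawn as a defined stereocentre. And on the right? You have an open chain, with the ketene unit at one end, running from the oxygen through C6 to C7, and the cyclopentyl ring at the other. C4 has stopped being a stereocentre. Its new double bond has a geometry of its own instead, drawn with C7 and the cyclopentyl ring on the same side.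

Geometries, harmonic frequencies and energies are all computed at B3LYP-D3(BJ)/def2-SVP in the gas phase; in this class one molecule becomes another; for both reaction energies the reactant side's energy is taken off the product side's: a difference between the reactant and the product, each at its lowest located minimum. This step's reaction energy is -5.0 kcal/mol in electronic energy and -6.1 kcal/mol with zero-point energy: a correction of -1.1 kcal/mol. Zero-point energy is what vibrations hold even at absolute zero; no molecule is gained or lost here, so the correction reflects stiffer or softer vibrations, not more or fewer of them. Leaving the class aside and counting all 14,077 computed steps in which one molecule becomes another, none larger than 26 non-hydrogen atoms, the median correction is 0.0 kcal/mol, four in five from -0.9 kcal/mol to +1.8 kcal/mol; a step of an unknown class can go by its electronic reaction energy alone, give or take 1.8 kcal/mol. For the 919 steps counted in this class alone the correction has a median of -1.0 kcal/mol and spans -1.3 kcal/mol to -0.6 kcal/mol in four cases of five; this step lies inside that range. For a further step of the class: take 1.0 kcal/mol off its electronic reaction energy to obtain the one with zero-point energy; margin 0.4 kcal/mol, that range's farthest reach from its median; neither margin says how accurate a reaction energy is at this level: each measures the spread of the correction. Worked on this step, the rule by the count of molecules keeps -5.0 kcal/mol; computed: -6.1 kcal/mol; 1.1 kcal/mol apart, inside the count's margin of 1.8 kcal/mol. With the class known, -5.0 kcal/mol less 1.0 kcal/mol comes to -6.0 kcal/mol, which leaves 0.1 kcal/mol to the computed -6.1 kcal/mol, inside the class's margin of 0.4 kcal/mol; the nearer estimate is the class's.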